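`C[C:5](O)=[O:2].N/[CH:8]=[CH:6]\N>>C[C:5]1(O)[O:2][CH:6](N)[CH:8]1N`

What becomes of the charge on the carbonyl oxygen O2 on the way from the acid to the ring?

The drawing has two molecules on the left, and partner A is `N/[CH:8]=[CH:6]\N`, which bears C6 and C8, and partner B is `C[C:5](=[O:2])O`, which bears O2 and C5. Partner A is an alkene whose two carbon atoms each carry one amino group and one hydrogen. Partner B is a carboxylic acid with a methyl group and a hydroxyl group on its carbonyl carbon. On the right stands `C[C:5]1(O)[O:2][CH:6](N)[CH:8]1N`, a ring of three carbon atoms and one oxygen atom. Two bonds form, C5-C8 and O2-C6. In the drawing C6-C8 drops to a single bond, and C5-O2 drops to a single bond as well.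

For the starting point of the computed path, at the reactant end of the path the two partners lie side by side in one complex.

Reactant end of the path, transition state, product end: in that order, the labelled atoms' IAO charges, at B3LYP-D3(BJ)/def2-SVP, in e: C8 -0.15, -0.10, -0.05; C6 -0.05, 0.14, 0.19; O2 -0.48, -0.72, -0.47; C5 0.54, 0.47, 0.41.

O2 is the doubly bonded oxygen of the acid group, next to C5, and in the product it is the ring oxygen between C5 and C6. In the calculation, O2 is more negative at the transition state than at either end of the path: by 0.24 e than at the reactant end, by 0.25 e than at the product end.

The four labelled atoms are the two alkene carbons, the carbonyl carbon and the carbonyl oxygen, and taken together, the labelled atoms bear more charge, whatever its sign, at the transition state than at either end of the path.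

The alkene with its two amino groups counts as one fragment, the acid as the other. By the computed charges, partner A has given up 0.54 e of charge at the transition state.

Bond by bond, the Wiberg order (IAO basis, at B3LYP-D3(BJ)/def2-SVP) at the reactant end of the path, then at the transition state, then at the product end: C5-C8 0.00, 0.73, 0.93; O2-C6 0.00, 0.17, 0.89; C6-C8 1.76, 1.06, 0.96; C5-O2 1.76, 1.23, 0.91.

C5-C8 is the new carbon-carbon bond of the ring, joining the carbonyl carbon to one alkene carbon. O2-C6 is the new carbon-oxygen bond, joining the carbonyl oxygen to the other alkene carbon. The synchronicity at the transition state is 0.39: it is counted only over the bonds that form or break (C5-C8 and O2-C6), not over those that only change their order, and 1 would mean that all of them have gone through the same share of their change in bond order.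

The reacting atoms C5, O2, C6 and C8 form a ring of four atoms at the transition state, and the calculation finds a barrier in electronic energy above the separated molecules at ωB97M-V/def2-TZVP//B3LYP-D3(BJ)/def2-SVP in the gas phase that comes to 36.9 kcal/mol.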